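The bonds to be made and broken can be read from the labels of `C[C@:4]1(C2OCCO2)[CH:9]=[CH:7][CH2:6]1>>C/[C:4](C1OCCO1)=[CH:9]\[CH:7]=[CH2:6]`. C4-C6 breaks. C4-C9 rises to a double bond. C7-C6 rises to a double bond. C9-C7 drops to a single bond. That is the whole list: no pair of atoms unbonded in the reactant becomes bonded.

As drawn, the reactant `C[C@:4]1(C2OCCO2)[CH:9]=[CH:7][CH2:6]1` is a cyclobutene, a four-membered carbon ring made up of C4, C9, C7 and C6. C4 carries no hydrogen: besides its ring bonds to C9 and C6, it bears a methyl group and a dioxolane ring, attached through the carbon between that ring's two oxygens. C6 is a methylene carbon, while C9 and C7 each bear one hydrogen and share the double bond of the four-membered ring. The four groups on C4 differ, and the drawing gives that centre a defined configuration.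

The product `[CH2:6]=[CH:7]/[CH:9]=[C:4](\C)C1OCCO1` is an open-chain conjugated diene, in which C9-C7 links the double bonds C4-C9 and C7-C6. C6 stands as a terminal methylene group. C4 keeps its methyl group and its dioxolane ring, and it is no longer a stereocentre. The product is drawn with a defined geometry at the C4-C9 double bond: the methyl group and C7 lie on the same side of it, and the dioxolane ring lies on the opposite side.

No bond of the dioxolane ring stands on the list, and neither does the bond to the methyl group. Both structures are neutral, with no formal charge on any atom. One molecule goes over into one molecule, with no partner and no leaving group. The drawings give the connections and nothing of the energy between the two ends, so the open question is this: how high is the barrier to the ring opening?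

Each number in a solvent rests on single points at the gas-phase geometries, in electronic energy at B3LYP-D3(BJ)/def2-SVP, and is set against the gas phase; the barrier is counted from the minimum at the reactant end of the path; up to 0.5 kcal/mol counts as about the same. The calculation gives a barrier of 38.6 kcal/mol in the gas phase. None of the four media moves the barrier by more than 0.5 kcal/mol: acetonitrile up 0.1 in the conductor-like model and up 0.3 in SMD, toluene 0.0 and up 0.3: all four count as about the same as in the gas phase. Charges are IAO charges. The labelled atoms are, as drawn, C4, the carbon bearing the methyl group and the dioxolane ring, C6, the methylene carbon, and C9 and C7, the two carbons of the ring double bond; at them C4-C6 breaks, C4-C9 and C7-C6 each rise to a double bond, and C9-C7 drops to a single bond. The labelled atoms bear about as much charge, whatever its sign, at the transition state as at the reactant end of the path: within 0.10 e. Of every 100 of the 8,461 steps computed alike whose labelled atoms bear about as much charge, signs aside, at the transition state, within 0.10 e, acetonitrile in the conductor-like model lowers the barrier in 54, leaves it about the same in 33 and raises it in 13: this step is one of the 33 with about the same barrier; in SMD acetonitrile leaves this step's barrier about the same.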